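Which bonds have to be made and broken to get from the left side to the right side of `C[C:6](C)([C:7]#[CH:5])[O:2][S@@:1](=O)c1cccc([N+](=O)[O-])c1>>C[C:6](C)=[C:7]=[CH:5][S:1](=O)(c1cccc([N+](=O)[O-])c1)=[O:2]`?

C5-S1 has to be made, and C6-O2 has to be broken. The step drawn here, read from left to right, is a [2,3] rearrangement of a propargyl sulfinate to an allenyl sulfone.

Both sides hold the same atoms, and no atom enters or leaves. Start on the left, with the sulfinate ester. S1 has three neighbours there: a doubly bonded oxygen, O2, and the aromatic ring, whose nitro group stands meta to sulfur. The drawing also marks S1 as a stereocentre. O2 links S1 to C6. C6 bears two methyl groups and C7. C7 is triply bonded to C5, and C5 bears one hydrogen.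

Now look at the right side, the allenyl sulfone. S1 has four neighbours here: two doubly bonded oxygens, one of which is O2, the aromatic ring, and C5. The stereo mark is gone, as the two oxygens on S1 are drawn alike. C5, C7 and C6 make up the allene. C5 bears its hydrogen and S1, C7 stands in the middle with a double bond to each side, and C6 closes the chain with its two methyl groups. C6 has three neighbours on this side, and none of them is an oxygen.

O2-S1 rises to a double bond. C7-C6 rises to a double bond. C5-C7 drops from a triple to a double bond. At the transition state, the reacting atoms S1, O2, C6, C7 and C5 form a ring of five atoms.

A reaction energy is the difference between the reactant and the product, each at its lowest located minimum; the energies are electronic, in the gas phase; the geometries come from B3LYP-D3(BJ)/def2-SVP and stay the same at both levels. This step's reaction energy reads -2.5 kcal/mol at B3LYP-D3(BJ)/def2-SVP and -16.9 kcal/mol at B3LYP-D3(BJ)/def2-TZVP: the reaction energy shifts by -14.4 kcal/mol. Among the 85 steps counted for this class, the shift has a median of -14.3 kcal/mol, eight of ten from -15.3 kcal/mol to -13.0 kcal/mol; this step, one of those counted, lies inside that span. For a further step in this class, the reaction energy at B3LYP-D3(BJ)/def2-TZVP is estimated as the one at B3LYP-D3(BJ)/def2-SVP less 14.3 kcal/mol, give or take 1.3 kcal/mol, that span's farthest reach from its median; such a margin covers the move from one level to the other and says nothing of the error left at the second. Applied to this step, the rule turns -2.5 kcal/mol into -16.8 kcal/mol (less 14.3 kcal/mol), where B3LYP-D3(BJ)/def2-TZVP gives -16.9 kcal/mol; the two values lie 0.1 kcal/mol apart, inside the margin; if the 14.3 kcal/mol is left out, the gap comes to 14.4 kcal/mol.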